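The dipole `C/[N+:6]([CH2-:7])=[CH:4]/[C:2](C)=O` carries an acetyl group on C4, a methyl group on its middle atom N6 and two hydrogens on C7. The alkene `CO[C:5](C)=[CH2:1]` has a methylene end, C1, and at its other end C5 bears a methyl group and a methoxy group. In the alkene `C[C:5](C(F)(F)F)=[CH2:1]` the methyl group stays on C5 and a trifluoromethyl group stands where the methoxy group stood; nothing else differs between the two reactions. The reaction as drawn for the methoxy member is `C/[N+:6]([CH2-:7])=[CH:4]/[C:2](C)=O.CO[C:5](C)=[CH2:1]>>CO[C@@:5]1(C)[CH2:7][N:6](C)[C@@H:4]([C:2](C)=O)[CH2:1]1`. Two bonds form, C4-C1 and C7-C5, while C1-C5 and C4-N6 each drop to a single bond. The product `CO[C@:5]1(C)[CH2:1][C@H:4]([C:2](C)=O)[N:6](C)[CH2:7]1` holds a five-membered ring with one nitrogen atom, and `C[C:2](=O)[C@H:4]1[CH2:1][C@@:5](C)(C(F)(F)F)[CH2:7][N:6]1C` holds the same ring. The exchanged group sits directly on C5, an atom that gains a bond, and C1, the other alkene carbon, is its neighbour.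

What does the exchange do to the barrier? Which of the two new bonds answers at the transition state, and how far does each one get? Where does each reaction end? Here the level is ωB97M-V/def2-TZVP//B3LYP-D3(BJ)/def2-SVP in the gas phase, energies are told in electronic energy and a barrier is measured from the separated molecules, save where something else is named. In the calculation, from the methoxy member to the trifluoromethyl member the barrier in electronic energy above the separated molecules at ωB97M-V/def2-TZVP//B3LYP-D3(BJ)/def2-SVP in the gas phase goes down by 7.5 kcal/mol, from 12.7 kcal/mol to 5.2 kcal/mol.

Now each transition state, bond by bond. The group stands on C5. The bond to ask about next is C7-C5, which ends on that atom. How long is it in each member? In the optimised structures, C7-C5 at the transition state of the methoxy member, 2.12 Å, is shorter than that bond at the transition state of the trifluoromethyl member, 2.32 Å. How far has C7-C5 come on the way to the product? By bond order is meant the Wiberg bond order in the IAO basis, at B3LYP-D3(BJ)/def2-SVP. On that measure, the share of its change in bond order that C7-C5 has made at the transition state of the trifluoromethyl member, 32%, is smaller than that at the transition state of the methoxy member, 44%. The other new bond, C4-C1, joins the acetyl-bearing carbon of the dipole to the neighbour of C5. The two members are about the same in the C4-C1 distance and the share of its change in bond order that C4-C1 has made, all at the transition state. Each member also has its own pair of distances: C4-C1 at the transition state of the methoxy member, 2.43 Å, is longer than C7-C5, 2.12 Å, and C4-C1 at the transition state of the trifluoromethyl member, 2.42 Å, is longer than C7-C5, 2.32 Å. On position along the path, the transition state is early in both members.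

At the end of the step stands the ring, where the reaction energy in electronic energy between the separate, relaxed molecules of the two sides at ωB97M-V/def2-TZVP//B3LYP-D3(BJ)/def2-SVP in the gas phase for the methoxy member, -51.6 kcal/mol, is higher than that for the trifluoromethyl member, -58.8 kcal/mol. A second set of energies covers the two barriers, and there the barrier in electronic energy above the separated molecules at B3LYP-D3(BJ)/def2-SVP in the gas phase for the trifluoromethyl member, 1.0 kcal/mol, is lower than that for the methoxy member, 7.7 kcal/mol. How does the barrier go with the C7-C5 distance at the transition state in this pair?

In this pair the lower barrier in electronic energy above the separated molecules at ωB97M-V/def2-TZVP//B3LYP-D3(BJ)/def2-SVP in the gas phase goes with the longer C7-C5 distance at the transition state.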